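The reactant `CCc1ccc([C:8]2=[CH:2][C:10](=[O:1])[C:3](=[O:4])[O:5]2)cc1` is built on a five-membered ring of four carbons and one oxygen, and attached to it is a benzene ring that carries an ethyl group at its para position. Read with labels, the five-membered ring runs C8, C2, C10, C3, O5 and back to C8. C8 bears the benzene ring and is double-bonded to C2, which bears a single hydrogen. C10 and C3 are neighbouring carbonyl carbons, with O1 on C10 and O4 on C3, and C3 is also bonded to the ring oxygen O5. The reaction as drawn is `CCc1ccc([C:8]2=[CH:2][C:10](=[O:1])[C:3](=[O:4])[O:5]2)cc1>>CCc1ccc([C:8]([CH:2]=[C:10]=[O:1])=[O:5])cc1.[C-:3]#[O+:4]`. As drawn, from left to right, this step is a loss of carbon monoxide from a furan-2,3-dione to an alpha-oxoketene. Two ring bonds break, O5-C3 and C3-C10, and both of them are bonds to C3. That carbon departs with O4 alone, and C3-O4, a double bond in the reactant, is the triple bond of carbon monoxide in the product. The five-membered ring is gone. O5 now stays on C8 alone, and O5-C8 rises to a double bond, making C8 a ketone carbon that keeps its benzene ring. C2-C8 drops to a single bond. C10-C2 rises to a double bond, and C10 keeps O1, so C10 is now bonded to two atoms, each by a double bond, as the middle carbon of the ketene end of the chain. C2 keeps its hydrogen and links that ketene end to the ketone. Barriers from the reactant at its lowest located minimum, in electronic energy, in the gas phase, on geometries optimised at B3LYP-D3(BJ)/def2-SVP. 28.8 kcal/mol at B3LYP-D3(BJ)/def2-SVP, 25.8 kcal/mol at B3LYP-D3(BJ)/def2-TZVP: this step's barrier moves by -3.0 kcal/mol between the two. That move has a median of -3.4 kcal/mol in its class (219 steps computed alike) and runs from -4.3 kcal/mol to -2.9 kcal/mol in eight of ten: this step lies inside that span. A next step of this class computed alike: its barrier at B3LYP-D3(BJ)/def2-SVP plus the class's median, give or take 0.9 kcal/mol, is what to expect at B3LYP-D3(BJ)/def2-TZVP: it held in eight of ten or more of these steps. For this step too the sum came within the allowance: 25.4 kcal/mol, 0.4 kcal/mol from its barrier at B3LYP-D3(BJ)/def2-TZVP.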